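Read from the drawn structures, the reactant `C[C:6](=O)[N:1](O)/[C:9](O)=[CH:7]\N` carries three groups on N1: a hydroxyl group, the acetyl carbon C6 and the alkene carbon C9. C6 holds a methyl group and a carbonyl oxygen. C9 bears a hydroxyl group of its own and is drawn with a double bond to C7, which carries one hydrogen and an amino group. In the product `C[C:6](=O)[CH:7](N)/[C:9](O)=[N:1]/O` the acetyl group sits on C7, and the hydroxyl group is still on N1.

Setting the two drawings side by side gives the list of changes. C6-C7 forms. N1-C6 breaks. N1-C9 rises to a double bond, and C9-C7 drops to a single bond. The four reacting atoms N1, C6, C7 and C9 make up a four-membered ring at the transition state, so the step is a shift of an acyl group from nitrogen to carbon within one molecule.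

What would one expect from the structures alone? The forecaster reasoned that the carbonyl oxygen on C6 should let the migrating carbon hold partial bonds to both N1 and C7. It reasoned that C7 would push toward the carbonyl carbon with help from its amino group and from the hydroxyl group on C9, though it was probably mistaken about the amino group, which donates toward C9 rather than C7. The forecaster judged that a small cyclic arrangement should be costly, and that the amide character of the nitrogen-acyl bond would have to be given up. The forecaster held that the product would be the better-bound side, so that the transition state should sit toward the reactant. The new carbon-carbon contact was therefore expected to be still long there, and the nitrogen-carbon bond was expected to be clearly stretched. In terms of bond order, the forecaster thought that the breaking bond would have given up a greater share of its change than the forming bond would have acquired.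

The geometry comes next. At the saddle point the calculation gives lengths of 2.08 Å for C6-C7 and 1.54 Å for N1-C6 at the transition state. For the forming bond, the forecast of 2.15 Å for C6-C7 came out 0.07 Å too long, which counts as a hit. For the breaking bond, the forecast of 1.85 Å for N1-C6 came out 0.31 Å too long.

Distances alone do not say how much bonding is present, and a definition is needed here: charges are IAO charges and bond orders are Wiberg bond orders in the IAO basis, at B3LYP-D3(BJ)/def2-SVP on the data set's geometries. On that scale the calculation gives a bond order of 0.42 for C6-C7 at the transition state and a bond order of 0.78 for N1-C6. Expressed as shares of each bond's change, C6-C7 stands at 45% of its change in bond order, and N1-C6 stands at 34% of its change in bond order. On the comparison of these two bonds, the blind forecast that N1-C6 would be further along than C6-C7 at the transition state has the numbers leaning against it: they put C6-C7 ahead, though not by enough on every measure for a firm call. The two bonds of the three-atom bridge show a bond order of 1.46 for N1-C9 at the transition state and a bond order of 1.12 for C9-C7. Averaged over the forming and the breaking bond, the two forming and breaking bonds have made 39% of their change in bond order on average. As to where this structure stands between the two sides, the saddle point is early.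

How is charge spread over the atoms that exchange the acyl group? The calculation places 0.35 e on C6 at the transition state, -0.01 e on N1 and -0.17 e on C7.

Only now do the energies enter, and a convention applies to them: unless something else is named, an energy here is an electronic energy at B3LYP-D3/TZVP in the gas phase, and a barrier is counted from the reactant as the data set optimised it on its own. The energies are the RGD1 data set's own, at B3LYP-D3/TZVP; the set assigned the saddle point to this reaction with a trained classifier and reports no path followed from it at a DFT level; bond orders and charges are ours, at B3LYP-D3(BJ)/def2-SVP on the data set's geometries. The question of height is answered by a barrier of 47.4 kcal/mol in electronic energy at B3LYP-D3/TZVP in the gas phase (above the reactant as the data set optimised it on its own). Against that figure, the blind forecast of 39.0 kcal/mol for the barrier in electronic energy at B3LYP-D3/TZVP in the gas phase (above the reactant as the data set optimised it on its own) came out 8.4 kcal/mol too low. For the two sides of the step the calculation gives a reaction energy of -6.0 kcal/mol in electronic energy at B3LYP-D3/TZVP in the gas phase (between the molecules of the two sides, each as the data set optimised it on its own). The back reaction faces a reverse barrier of 53.4 kcal/mol in electronic energy at B3LYP-D3/TZVP in the gas phase (above the product as the data set optimised it on its own).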